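Let us start with what is drawn. Our reactant `O=[C:2]1[CH2:4][C:5](=O)C(O)C[CH2:6]1` is a six-membered carbon ring. C2 and C5 are both ketone carbons, and the methylene C4 sits between them. On its other side C2 carries the methylene C6, and C5 has as its other neighbour the carbon that bears the hydroxyl group. The products are `O=[C:5]1C(O)C[CH2:6]1`, a four-membered ring that keeps the hydroxyl group next to its ketone, and `O=[C:2]=[CH2:4]`.

We read the bond changes off the two sides. C4-C5 breaks and C6-C2 breaks, which frees C2 and C4 with the oxygen on C2. C6-C5 forms and closes the contracted ring. C4-C2 rises to a double bond. At the saddle point the reacting atoms C2, C4, C5 and C6 form a ring of four atoms.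

Now we need energies, and with them a convention: the level is B3LYP-D3(BJ)/def2-SVP in the gas phase and the energies are given in electronic energy, unless something else is named; a barrier is counted from the minimum at the reactant end of the path. The saddle point and the minima on both sides were optimised there, and every other level we write down is a single point on those geometries. What do we want to know? How high is the barrier of this step, and by how much does the number differ when we go from the geometry's own level to each of the other three?

We take the shifts first, beginning with the level that keeps the same basis set. Set against B3LYP-D3(BJ)/def2-SVP, B3LYP/def2-SVP//B3LYP-D3(BJ)/def2-SVP moves the barrier, counted from the minimum at the reactant end of the path, by 0.2 kcal/mol, which counts as about the same, both in electronic energy in the gas phase. Next, set against B3LYP-D3(BJ)/def2-SVP, M06-2X/def2-TZVP//B3LYP-D3(BJ)/def2-SVP moves the barrier, counted from the minimum at the reactant end of the path, by 0.8 kcal/mol, which counts as about the same, both in electronic energy in the gas phase. For the third level, set against B3LYP-D3(BJ)/def2-SVP, ωB97M-V/def2-TZVP//B3LYP-D3(BJ)/def2-SVP moves the barrier, counted from the minimum at the reactant end of the path, by 0.6 kcal/mol, which counts as about the same, both in electronic energy in the gas phase.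

Then we write the barriers themselves on the board in that same order: on the geometries optimised at B3LYP-D3(BJ)/def2-SVP, the saddle point's and those of the minima on both sides, the barrier in electronic energy above the minimum at the reactant end of the path in the gas phase comes to 93.8 kcal/mol at B3LYP-D3(BJ)/def2-SVP, 93.6 kcal/mol at B3LYP/def2-SVP, 93.0 kcal/mol at M06-2X/def2-TZVP and 93.2 kcal/mol at ωB97M-V/def2-TZVP.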